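`N#C[CH2:6][C:4](=O)[CH:2]=[N+:5]=[N-:7]>>N#C[CH2:6][CH:2]=[C:4]=O.[N:5]#[N:7]` and `CC[CH2:6][C:4](=O)[CH:2]=[N+:5]=[N-:7]>>CC[CH2:6][CH:2]=[C:4]=O.[N:5]#[N:7]`.

Taken from left to right as drawn, the one reaction is a Wolff rearrangement and so is the other.

One change between the structures: the group on C4 is cyanomethyl in the cyanomethyl member and propyl in the propyl member. Left-hand side of each: a single molecule, a diazo ketone, with the carbonyl carbon C4 joined to C2, and C2 carrying the N5-N7 unit. Right-hand side: two molecules, a ketene holding C2 and C4, plus dinitrogen made of N5 and N7. Bond changes, the same in both members: C6-C2 forms, C6-C4 breaks, C2-N5 breaks, C4-C2 rises to a double bond, N5-N7 rises to a triple bond. Where the group sits: its attachment atom C6 is itself one of the atoms whose bonds change, on C4 at left and on C2 at right. The part that tells the members apart, a cyano group in one and an ethyl chain in the other, stands on C6, next to that atom on both sides.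

Either member's reaction energy is a difference between the separate, relaxed molecules of the two sides: right-hand side less left-hand side; only the level changes; the reaction energies stay electronic and in the gas phase; lower means further towards the negative; at 1.0 kcal/mol or less apart, two reaction energies are too close to call; the structures of reactants and products were optimised once, at B3LYP-D3(BJ)/def2-SVP, and both levels use them.

At M06-2X/def2-TZVP the reaction energy of the cyanomethyl member is -30.1 kcal/mol and that of the propyl member -31.2 kcal/mol; the difference comes to 1.1 kcal/mol, and the lower value belongs to the propyl member.

At ωB97M-V/def2-TZVP, -31.8 kcal/mol is computed as the reaction energy of the cyanomethyl member, -32.6 kcal/mol as that of the propyl member; the two differ by 0.8 kcal/mol: too close to call.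

The difference, the propyl member's reaction energy less the cyanomethyl member's, is itself a reaction energy: that of a formal exchange, the propyl member's reaction run forwards and the cyanomethyl member's run backwards.

Between M06-2X/def2-TZVP and ωB97M-V/def2-TZVP the shifts in reaction energy are -1.7 kcal/mol for the cyanomethyl member, -1.4 kcal/mol for the propyl member; the difference was -1.1 kcal/mol and becomes -0.8 kcal/mol: a change of 0.3 kcal/mol.

From 108 reactions of this class 135 pairs were formed and counted: the median sizes are 1.4 kcal/mol for the shift of a reaction energy and 0.1 kcal/mol for the change of a difference; in eight pairs out of ten the change stays at 0.2 kcal/mol or less; for the 76 pairs that can be ranked at M06-2X/def2-TZVP, the ranking at ωB97M-V/def2-TZVP is the same in 73, reversed in none and too close to call in 3; that count includes this pair.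

Given a further pair from this class, carry the difference at M06-2X/def2-TZVP over unchanged; eight times out of ten the difference at ωB97M-V/def2-TZVP lies within 0.2 kcal/mol of that; of the 76 ranked pairs the ranking survives in 73; the 0.1 kcal/mol of a difference compares with 1.4 kcal/mol for a reaction energy on its own: at least double; whether either level is right in itself, these counts do not say.

This pair: a change of 0.3 kcal/mol in the difference, outside the 0.2 kcal/mol that covers eight pairs in ten; the ranking that can be given at M06-2X/def2-TZVP, with the propyl member lower, is too close to call at ωB97M-V/def2-TZVP.

How often such an estimate holds was counted on some computed cases of the class; for further cases it may hold less often.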